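Notes to self on the hydrogen shift with ring closure in `c1cn2c(n1)CC2`. The forecaster could see the two structures, the list of bonds that change, the method and the medium. It could not see a single energy, length or bond order from the calculation.

What the drawings show. The whole step is `C1[c:1]2[n:7][cH:3][cH:5][n:4]2[CH2:9]1>>C1[C@:1]23[N:7]=[CH:3][CH2:5][N:4]2[C@H:9]13`. In the reactant a five-membered ring with two nitrogens shares the C1-N4 edge with a four-membered ring. C9 is the saturated carbon next to N4, and it carries H9. C1 and C9 sit across the four-membered ring from each other. In the step C9-H9 breaks, C5-H9 forms and C9-C1 forms. The new bond cuts the four-membered ring into two three-membered rings, one all carbon and one holding N4, which share the C9-C1 edge. C5 ends up saturated and C1 ends up with four single bonds. The product is `C1=N[C@]23C[C@H]2N3C1`. The reacting atoms form a ring of five at the transition state.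

The forecast. The forecaster reasoned that everything about the step would count against it. It reasoned that the hydrogen would have to migrate through a tight arrangement. It argued that the special stability of the five-membered ring would be given up, and that two fused three-membered rings would make the product costly. The forecaster thought that N4 could not help both the carbon giving up the hydrogen and the carbon taking it. From this it expected a very high barrier. The forecaster assumed that the product would lie well above the reactant, and it inferred that the transition state should look like the product. It therefore expected C9-C1 to have closed in a good way from its cross-ring distance, and it expected C9-H9 to be clearly stretched.

The calculation, geometry to begin with. At the start the calculation gives C9-H9 at 1.10 Å at the reactant end of the path. The saddle point shows 1.35 Å for C5-H9 and 1.68 Å for C9-C1 and 1.64 Å for C9-H9 at the transition state. For reference, the far side has C5-H9 at 1.11 Å at the product end of the path and C9-C1 at 1.48 Å. The saddle point carries a single imaginary frequency of 1467i cm-1. The motion in that mode belongs to the hydrogen: of the stretching of the three forming and breaking bonds in the imaginary mode, C9-H9 makes up 52%, and of the stretching of the three forming and breaking bonds in the imaginary mode, C5-H9 makes up 47%. For the ring-closing bond, of the stretching of the three forming and breaking bonds in the imaginary mode, C9-C1 makes up 1%.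

How far along is each bond? A convention is needed here: bond orders are Wiberg bond orders in the IAO basis and charges are IAO charges, at B3LYP-D3(BJ)/def2-SVP. The calculation finds that C9-H9 has made 62% of its change in bond order at the transition state, that C5-H9 has made 57% of its change in bond order, and that C9-C1 has made 56% of its change in bond order. On average, the three forming and breaking bonds have made 58% of their change in bond order on average. The calculation also gives a synchronicity of 0.97 at the transition state, and along the path the bonds change in one stage. The charge on the moving hydrogen is worth a look: the calculation gives a charge of 0.14 e on H9 at the reactant end of the path and a charge of 0.12 e on H9 at the transition state.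

Now the energies. The convention: unless something else is named, an energy here is an electronic energy at M06-2X/def2-TZVP on geometries from B3LYP-D3(BJ)/def2-SVP in the gas phase, and a barrier is counted from the minimum at the reactant end of the path. The climb comes out as a barrier of 93.6 kcal/mol in electronic energy above the minimum at the reactant end of the path at M06-2X/def2-TZVP//B3LYP-D3(BJ)/def2-SVP in the gas phase. For the step as a whole the calculation gives a reaction energy of 49.9 kcal/mol in electronic energy between the minima at the two ends of the path at M06-2X/def2-TZVP//B3LYP-D3(BJ)/def2-SVP in the gas phase.

The verdicts, item by item. On the height: the blind forecast of 70.0 kcal/mol for the barrier in electronic energy above the minimum at the reactant end of the path at M06-2X/def2-TZVP//B3LYP-D3(BJ)/def2-SVP in the gas phase came out 23.6 kcal/mol too low. On the ring-closing distance: the blind forecast of 1.80 Å for C9-C1 at the transition state came out 0.12 Å too long, which counts as a hit. On the breaking bond to hydrogen: the forecast of 1.40 Å for C9-H9 came out 0.24 Å too short. On where the saddle point sits along the path: the blind forecast that the transition state would be late does not hold: the saddle point is central.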